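Bonds to make and break, for later me: in `O=C(C(C)(C)C)c1cc([c:9](nc1C(C)(C)C)[O-:5])C#N.[CH3:2][Br:4]>>O=C(c1c(C(C)(C)C)n[c:9](c(C#N)c1)[O:5][CH3:2])C(C)(C)C.[Br-:4]`, O5-C2 forms and C2-Br4 breaks. What happens here is an SN2 attack on an alkyl halide by an aryloxide.

Reading the drawing: in the substrate O5 carries the formal negative charge and sits on C9, a ring carbon bonded to the ring nitrogen and to the ring carbon bearing the cyano group. C2 is the methyl carbon of the bromomethane, bonded to Br4. In the products O5 is neutral and bonded to both C9 and C2, and Br4 is a free bromide ion. The overall charge is minus one on each side.

Open questions, to keep straight: how high is the barrier of this one saddle point? How does the number move with the kind of energy? How does it move with the zero of the count?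

Convention for these notes: the zero is the isolated molecules, in gas-phase electronic energy, unless noted. The origin of the energies and geometries is OrbMol v2 (a neural network potential).

Bare electronic energy comes first. In the calculation the step has a barrier that comes to 6.0 kcal/mol above the separated molecules, in electronic energy. The path was traced from one starting conformer.

Then free energy, the one further kind I have for this step. Reminder on the low modes after Grimme: each vibration's entropy is placed between that of a harmonic oscillator and that of a free rotor, the softer the vibration the closer to the rotor, while zero-point energy and enthalpy stay harmonic. On the scale of free energy (low modes after Grimme, 1 atm and 298 K), the barrier counted from the separated molecules stands 12.0 kcal/mol higher than in electronic energy. The step then has a barrier that comes to 18.0 kcal/mol above the separate molecules, in free energy.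

Now the zero. Two partners mean two possible zeros for the count, and the separated molecules are one of them. For the same saddle point, counting from the complex of both partners instead of the separated molecules puts 9.7 kcal/mol on the electronic barrier. Written out, this step has a barrier that comes to 15.7 kcal/mol above the complex of both partners, in electronic energy. The free-energy counterpart is a barrier that comes to 17.2 kcal/mol above the complex of the two partners, in free energy. The potential stands in for ωB97M-V in def2-TZVPD.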